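In `N#Cc1cccc([C:2]#[CH:8])c1.C[S:5][OH:6]>>C[S@:5](/[CH:8]=[CH:2]/c1cccc(C#N)c1)=[O:6]`, C2-H6 and C8-S5 have to form and O6-H6 has to break. As drawn, from left to right, this step is a syn addition of a sulfenic acid to an alkyne over five centres, giving the vinyl sulfoxide. Partner A is `[CH:8]#[C:2]c1cccc(C#N)c1`, which bears C2 and C8, and partner B is `C[S:5][OH:6]`, which bears H6, S5 and O6.

Now the surroundings of the reacting atoms. C2 carries the benzene ring with its cyano group, C8 is the terminal carbon with one hydrogen, and S5 carries the methyl group. C2 and C8 are joined by a triple bond on the left and by a double bond on the right, and S5-O6 goes from a single bond to a double bond. H6 has to travel from O6 to C2. What is open is how the three bonds stand at the saddle point, which partner supplies electrons, and how high the climb is.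

The optimised saddle point, with a single imaginary frequency of 591i cm-1, has lengths of 1.51 Å for C2-H6 and 2.33 Å for C8-S5 and 1.13 Å for O6-H6 at the transition state. The ends of the path have O6-H6 measuring 0.97 Å at the reactant end of the path, C2-H6 measuring 1.10 Å at the product end of the path and C8-S5 measuring 1.81 Å.

The bond orders are of Wiberg's kind, in the IAO basis and the charges are IAO charges, at B3LYP-D3(BJ)/def2-SVP. How far has each bond come? C2-H6 has made 33% of its change in bond order at the transition state; O6-H6 has made 34% of its change in bond order. For the hydrogen in transit, at the transition state, O6-H6 and C2-H6 are about equally far along, and along the path O6-H6 and C2-H6 change together. For the remaining bond, C8-S5 has made 48% of its change in bond order at the transition state. On average the three forming and breaking bonds stand at 38% of their change in bond order, and this is an early transition state. In the calculation, the path runs in one stage.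

Which partner supplies electrons? Partner B has given up 0.21 e of charge at the transition state, and partner A has taken up 0.21 e of charge at the transition state. The sulfur atom shows a charge of 0.33 e on S5 at the reactant end of the path, then a charge of 0.65 e on S5 at the transition state. On the orbital side, the gap from the HOMO of partner A to the LUMO of partner B at B3LYP-D3(BJ)/def2-SVP, 7.1 eV, is larger than the gap from the HOMO of partner B to the LUMO of partner A at B3LYP-D3(BJ)/def2-SVP, 4.2 eV.

Next come the energies. Here the level is ωB97M-V/def2-TZVP//B3LYP-D3(BJ)/def2-SVP in the gas phase, energies are told in enthalpy and a barrier is measured from the separated molecules, save where something else is named. What does it cost to bend each partner into shape? The electronic distortion energy of partner A at B3LYP-D3(BJ)/def2-SVP in the gas phase, 19.4 kcal/mol, is larger than that of partner B, 14.9 kcal/mol. Against this cost stands the attraction of the bent partners: the 19.4 kcal/mol of electronic energy to distort partner A, the 14.9 kcal/mol of electronic energy to distort partner B and the electronic interaction energy of -25.6 kcal/mol between them add up to the barrier of 8.7 kcal/mol in electronic energy above the separated molecules at B3LYP-D3(BJ)/def2-SVP in the gas phase.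

How high is the barrier on the home scale? The calculation gives a barrier of 12.5 kcal/mol in enthalpy above the separated molecules at ωB97M-V/def2-TZVP//B3LYP-D3(BJ)/def2-SVP in the gas phase. Where does the step end? It ends with a reaction energy that comes to -29.4 kcal/mol in enthalpy between the separate, relaxed molecules of the two sides at ωB97M-V/def2-TZVP//B3LYP-D3(BJ)/def2-SVP in the gas phase.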